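`C[Si](C)(C)[C:7]1=[C:10](C(F)(F)F)[O:2][C:4](=[O:5])[C:1]1=O>>C[Si](C)(C)[C:7]([C:10](C(F)(F)F)=[O:2])=[C:1]=O.[C-:4]#[O+:5]`

`CC[C:7]1=[C:10](C(F)(F)F)[O:2][C:4](=[O:5])[C:1]1=[O:3]>>CC[C:7]([C:10](C(F)(F)F)=[O:2])=[C:1]=[O:3].[C-:4]#[O+:5]`

As drawn, from left to right, either reaction is a loss of carbon monoxide from a furan-2,3-dione to an alpha-oxoketene.

The single change between the two structures is the group on C7: a trimethylsilyl group in the trimethylsilyl member, an ethyl group in the ethyl member. The rest of the two drawings is the same. Each reactant is a five-membered ring holding one oxygen atom. Going round that ring, C7 carries a double bond to C10, C10 is joined to O2, O2 to C4, C4 to C1, and C1 closes back onto C7. C10 bears a trifluoromethyl group. C4 and C1 are both carbonyl carbons, with O5 the oxygen on C4.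

In both members two bonds break and none forms: O2-C4 and C4-C1. C4 leaves the ring still bonded to O5, and the ring opens. The remaining bonds are redrawn. O2-C10 rises to a double bond, which makes C10 a ketone carbon. C7-C10 drops to a single bond. C1-C7 rises to a double bond, and C1 keeps its own oxygen. C4-O5 rises to a triple bond.

The changed group sits on C7, an atom in neither of the two breaking bonds, directly next to C1, one end of C4-C1. Each member gives two products: carbon monoxide, made of C4 and O5, and an open-chain ketene in which C7 holds the changed group, the ketene carbon C1 and the ketone carbon C10.

A barrier means, for both members, the height above the reactant at its lowest located minimum; gaps of 1.0 kcal/mol or less are left uncalled; one set of geometries, from the gas phase, serves both media; the barriers are given in electronic energy, all of them at B3LYP-D3(BJ)/def2-SVP.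

The barriers in the gas phase are 25.7 kcal/mol for the trimethylsilyl member and 28.4 kcal/mol for the ethyl member; between the two lies a gap of 2.7 kcal/mol, the trimethylsilyl member being the lower.

In a conductor-like polarizable continuum model of acetonitrile the calculation gives 27.9 kcal/mol for the trimethylsilyl member and 30.7 kcal/mol for the ethyl member; between the two lies a gap of 2.8 kcal/mol, the trimethylsilyl member being the lower.

Going from the gas phase to the conductor-like model of acetonitrile, the barrier of the trimethylsilyl member moves by +2.2 kcal/mol, that of the ethyl member by +2.3 kcal/mol; the ethyl member's barrier less the trimethylsilyl member's makes a gap of +2.7 kcal/mol before the change and of +2.8 kcal/mol after, a move of 0.1 kcal/mol.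

With 345 pairs of 238 reactions of this class counted, a gap moves by 0.4 kcal/mol in the median where a barrier moves by 3.0 kcal/mol (sizes alone), and by 0.9 kcal/mol or less in eight pairs of ten; the order that is called in the gas phase, in 196 pairs, stands in the conductor-like model of acetonitrile in 183, is turned round in none and is too close to call in 13; this pair is one of those counted.

When a further pair of the class is taken up, what the gap is in the gas phase serves as the estimate in the conductor-like model of acetonitrile, and eight of ten stay within 0.9 kcal/mol of that; against a gap's 0.4 kcal/mol, a barrier's own median move is 3.0 kcal/mol: twice as much or more; what is counted is what the change of medium does to a pair's gap, not the error of the continuum model.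

This pair's own move of the gap, 0.1 kcal/mol, lies within the 0.9 kcal/mol that covers eight cases of ten; the pair's order holds: the trimethylsilyl member has the lower barrier in the gas phase and in the conductor-like model of acetonitrile.

How often such an estimate holds was counted on some computed cases of the class; for further cases it may hold less often.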